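The reaction as drawn is `C(S(=O)(c1ccc[c:9]c1OC[CH:1]=[CH2:2])=O)c1ccccc1>>c1cc(CS(=O)(=O)c2ccc[c:9]3[CH2:2][CH:1]COc23)ccc1`. C9 is a ring carbon of the arene, and the aryl radical has its open valence there. One neighbour of C9 in the ring bears an oxygen atom, and the ring carbon beyond that neighbour carries the benzylsulfonyl group. The oxygen is joined through a methylene group to C1, which carries one hydrogen and is double-bonded to C2. C2 is the terminal carbon of the allyl group and carries two hydrogens. One bond forms, C2-C9, and the drawing shows no bond that breaks. C2-C1 becomes a single bond, and the product has its open valence on C1. The reaction is a six-membered ring closure by an aryl radical on an allyl group.

Two atoms that are apart in the reactant must come into bonding contact, so the first question concerns geometry. How long is the forming bond at the transition state, and what has become of the double bond there? The computed saddle point has C2-C9 of length 2.33 Å at the saddle and a C2-C1 distance of 1.34 Å at the saddle. For comparison, the double bond appears with C2-C1 of length 1.32 Å at the path's start. The two bonds of the new ring then appear with C2-C9 at 1.51 Å at the path's end and a C2-C1 distance of 1.48 Å at the product end.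

How large is the barrier, and where does the step finish? For the energies, gas-phase free energy (298 K and 1 atm, low modes treated after Grimme) is meant, measured from the reactant-side minimum. The energies and geometries were produced by OrbMol v2, a neural network potential. The ring closure has a barrier that comes to 4.6 kcal/mol. For the whole step, the calculation arrives at a reaction energy of -39.8 kcal/mol between the path's two minima. The path started from a single starting conformer. The potential aims to copy ωB97M-V with def2-TZVPD.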